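`O=[C:3]=[C:2](F)F.[CH:1]#[CH:8]>>O=[C:3]1[C:2](F)(F)[CH:8]=[CH:1]1`

`COC[C:2](COC)=[C:3]=O.[CH:1]#[CH:8]>>COC[C:2]1(COC)[C:3](=O)[CH:1]=[CH:8]1`

Each of the two reactions drawn here, read from left to right, is a [2+2] cycloaddition of a ketene with an alkyne to a cyclobutenone.

Same in the fluoro member and the methoxymethyl member: the partner, acetylene, with C1 and C8 joined by a triple bond and one hydrogen on each, and the ketene unit, in which C3 carries the oxygen as a carbonyl and is double-bonded to C2. The bond changes are the same too. Two bonds form, C2-C8 and C3-C1. Neither reactant loses a bond outright: C2-C3 drops to a single bond, and C1-C8 drops to a double bond. The carbon-oxygen double bond on C3 stays as drawn.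

The one thing changed sits on C2, a reacting atom that gains a bond and is the neighbour of C3. The fluoro member has two fluorine atoms on C2; the methoxymethyl member has two methoxymethyl groups there, each attached through its methylene carbon, which carries the methoxy oxygen.

Each product is a cyclobutenone, a four-membered carbon ring holding one ketone and one carbon-carbon double bond. In it, C3 is the carbonyl carbon, C1 and C8 are the alkene carbons, and C2 is a saturated ring carbon with both its substituents still attached.

Electronic energy and the gas phase apply to every barrier here; which barrier is the lower is said only for gaps over 1.0 kcal/mol; each structure is the one optimised at B3LYP-D3(BJ)/def2-SVP, whatever the level of its energy; a barrier means, for both members, the height above the separated molecules.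

At B3LYP/def2-SVP the barrier is 9.9 kcal/mol for the fluoro member and 33.7 kcal/mol for the methoxymethyl member, a gap of 23.8 kcal/mol with the fluoro member as the lower.

At B3LYP-D3(BJ)/def2-SVP one finds a barrier of 6.3 kcal/mol for the fluoro member and of 27.9 kcal/mol for the methoxymethyl member; the fluoro member's is the lower by 21.6 kcal/mol.

With the change of level the fluoro member's barrier moves by -3.6 kcal/mol and the methoxymethyl member's by -5.8 kcal/mol; with its sign, as the methoxymethyl member's barrier less the fluoro member's, the gap reads +23.8 kcal/mol and then +21.6 kcal/mol: a move of 2.2 kcal/mol.

With 60 pairs of 53 reactions of this class counted, a barrier's move has a median size of 5.8 kcal/mol, a gap's move one of 0.9 kcal/mol, and eight of ten gaps move by no more than 1.9 kcal/mol; of the 46 pairs whose gap is called at B3LYP/def2-SVP, the order at B3LYP-D3(BJ)/def2-SVP is the same in 44, the reverse in none and too close to call in 2; the count takes in this pair too.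

When a further pair of the class is taken up, take the gap at B3LYP/def2-SVP as the estimate of the gap at B3LYP-D3(BJ)/def2-SVP, usually to within 1.9 kcal/mol; against a gap's 0.9 kcal/mol, a barrier's own median move is 5.8 kcal/mol: twice as much or more; how true either level is lies outside these numbers.

Here the gap moves by 2.2 kcal/mol, which is beyond the allowance of 1.9 kcal/mol; the fluoro member has the lower barrier at B3LYP/def2-SVP and at B3LYP-D3(BJ)/def2-SVP alike: the order holds.

How often such an estimate holds was counted on some computed cases of the class; for further cases it may hold less often.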